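`c1c2CC(n3c4c(c(ncn4)N)c(n3)-c3ccc(c(OC[CH:5]=[CH2:4])[c:7]3)Cl)Cc2ccc1`

How high a barrier does the radical at C7 face when it closes onto its allyl group?

Let us read the groups off the drawing first: `c1c2CC(n3c4c(c(ncn4)N)c(n3)-c3ccc(c(OC[CH:5]=[CH2:4])[c:7]3)Cl)Cc2ccc1>>c1cc(-c2c3c(N)ncnc3n(n2)C2Cc3c(C2)cccc3)[c:7]2c(OC[C@H:5]2[CH2:4])c1Cl`. C7 is the radical carbon of the benzene ring. One ring neighbour of C7 bears the oxygen of the allyl ether, and the other bears the fused heteroaryl group. In the allyl group, C5 is the inner alkene carbon and C4 the terminal methylene. The chlorine sits on the ring carbon next to the oxygen-bearing one. The bond C5-C7 forms, and C4-C5 turns into a single bond. The product carries its radical on C4.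

The step is an attack of an aryl radical on an allyl group that makes a five-membered ring.

What would you predict from the structures alone? The forecaster reasoned that an aryl radical is very reactive. The new carbon-carbon bond should be much stronger than the pi bond lost, so the transition state should be early. The forecaster argued that angle distortion in the forming ring would be the main source of the barrier. The forecaster thought the heteroaryl neighbour might add a penalty as it twists away. Freezing rotation in the tether should add a further free-energy cost. The forming bond should be long, though the tether should hold it somewhat tighter than in an intermolecular addition.

Now look at the saddle point. The computed structure pairs a C5-C7 distance of 2.34 Å in the transition structure with C4-C5 at 1.34 Å at the transition state. The forecast of 2.30 Å for C5-C7 is 0.04 Å shorter than the calculated value. For comparison, take a C4-C5 distance of 1.32 Å at the start of the path, a C5-C7 distance of 1.52 Å at the path's product end and a C4-C5 distance of 1.49 Å at the product end of the path.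

So, how high is the climb? The source of both geometries and energies is OrbMol v2, a neural network potential. Gas-phase free energy (low modes treated after Grimme, 1 atm and 298 K) is meant, counted from the minimum on the reactant side. This ring closure has a barrier of 2.4 kcal/mol. The blind guess of 7.5 kcal/mol for the barrier lies 5.1 kcal/mol over the calculated value. A single starting conformer lies behind the barrier.

And where does the step finish? The balance comes out as a reaction energy that comes to -34.3 kcal/mol between the path's two minima. The potential was trained to match ωB97M-V/def2-TZVPD.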